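Two methyl groups and an amino group sit on the reacting atoms, and you can read that straight off the drawing: `[H]/[N:9]=[CH:6]\C.C[C:1](N)=[O:4]>>C[C@@:1]1(N)[O:4][C@@H:6](C)[NH:9]1`. A class here gathers steps in which the same bonds change; in this step a carbon-nitrogen bond forms, a carbon-oxygen bond forms, a carbon-nitrogen double bond becomes a single bond and a carbon-oxygen double bond becomes a single bond; its fellow members are steps that start from two molecules, from a public data set, recomputed here. The class takes in which changing bonds share an atom and leaves out all else in a structure; in size the members go up to 9 non-hydrogen atoms.

What are the two molecules? On the left you have ethanimine, with a double bond between C6 and N9. C6 carries one of the methyl groups and a hydrogen, and N9 carries a single hydrogen. Its partner is acetamide. C1 is the carbonyl carbon, bearing the other methyl group and the amino group, and O4 is the carbonyl oxygen, bonded to C1 alone. Which atom pairs with which? The amide carbon C1 meets the imine nitrogen N9, and C1-N9 forms. The carbonyl oxygen O4 meets the imine carbon C6, and O4-C6 forms. In the same step C1-O4 drops to a single bond, and C6-N9 drops to a single bond. What do you get? A four-membered ring with oxygen and nitrogen as its two heteroatoms, each bridging C1 and C6. C1 now bears four single bonds, to its methyl group, its amino group, O4 and N9, and the drawing gives both C1 and C6 a defined configuration.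

Geometries from B3LYP-D3(BJ)/def2-SVP; on them electronic energies in the gas phase, barriers from the separated molecules. Between B3LYP/def2-SVP and B3LYP-D3(BJ)/def2-SVP this step's barrier moves by -4.8 kcal/mol: from 51.2 kcal/mol to 46.4 kcal/mol. The 88 steps of its class computed alike show -4.7 kcal/mol in the median for that change, eight of ten between -5.9 kcal/mol and -3.9 kcal/mol: this step lies inside that span. What carries over to a next step computed alike is the barrier at B3LYP/def2-SVP plus the class's median, with an allowance of 1.2 kcal/mol, as an estimate of the barrier at B3LYP-D3(BJ)/def2-SVP: it held in eight of ten or more of these steps. Left as it stands, this step's 51.2 kcal/mol at B3LYP/def2-SVP lies 4.8 kcal/mol from its barrier at B3LYP-D3(BJ)/def2-SVP; adding the median gives 46.5 kcal/mol and leaves 0.1 kcal/mol: within the allowance. The 88 steps counted include this step.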